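The 3,5-difluorophenyl member: `FC(F)(F)[CH:1]=[CH2:7].Fc1cc(F)cc([C:3](=[O:5])[O:2][OH:4])c1>>FC(F)(F)[C@H:1]1[CH2:7][O:4]1.Fc1cc(F)cc([C:3]([OH:5])=[O:2])c1`

The cyclopentyl member: `FC(F)(F)[CH:1]=[CH2:7].C1CCC([C:3](=[O:5])[O:2][OH:4])C1>>FC(F)(F)[C@H:1]1[CH2:7][O:4]1.C1CCC([C:3]([OH:5])=[O:2])C1`

The pair shown is made of two reactions of a single class: from left to right as drawn, an epoxidation of an alkene by a peracid (the Prilezhaev reaction) each time.

Both reactions start from the same alkene and end in the same epoxide. On the left-hand side stands that alkene, with the trifluoromethyl group on C1 and a methylene end at C7. Beside it stands a peracid, whose chain runs from the carbonyl carbon C3, double-bonded to O5, through O2 to O4, which carries H4. On the right-hand side stand the epoxide, a ring of C1, C7 and O4, and a carboxylic acid, in which C3 is double-bonded to O2 and single-bonded to O5, and O5 carries the former H4. The right-hand side has three bonds that the left-hand side lacks: C7-O4 and C1-O4 close the ring, and H4-O5 forms on the acid. Two bonds are gone: O4-H4 breaks and O4-O2 breaks. C7-C1 drops to a single bond, C3-O5 drops to a single bond, and O2-C3 rises to a double bond.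

The one group that is changed is the group on C3. In the 3,5-difluorophenyl member it is a benzene ring bearing two fluorines. In the cyclopentyl member it is a saturated five-membered carbon ring. On each side of each reaction this group is bonded directly to C3, an atom whose bonds to O2 and O5 change, and it stands one atom away from O2 and O5. The epoxide carries no part of it.

Only the medium changes; the reaction energies stay electronic and at B3LYP-D3(BJ)/def2-SVP; in the solvent model no structure is relaxed again: reactants and products stand as optimised in the gas phase; both reaction energies are defined alike: the difference between the separate, relaxed molecules of the two sides, with the left-hand side subtracted; which member has the lower, that is the more negative, reaction energy is said only for differences above 1.0 kcal/mol.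

The reaction energies in the gas phase are -47.9 kcal/mol (the 3,5-difluorophenyl member) and -46.2 kcal/mol (the cyclopentyl member); the 3,5-difluorophenyl member's reaction energy is the lower of the two, by 1.7 kcal/mol.

For the reaction energy in a conductor-like polarizable continuum model of acetonitrile the calculation returns -50.6 kcal/mol for the 3,5-difluorophenyl member and -48.4 kcal/mol for the cyclopentyl member; the 3,5-difluorophenyl member's reaction energy is the lower of the two, by 2.2 kcal/mol.

On paper, the cyclopentyl member's reaction forwards and the 3,5-difluorophenyl member's backwards add up to an exchange, whose energy is the cyclopentyl member's reaction energy less the 3,5-difluorophenyl member's.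

Putting the conductor-like model of acetonitrile in place of the gas phase shifts the 3,5-difluorophenyl member's reaction energy by -2.7 kcal/mol and the cyclopentyl member's by -2.2 kcal/mol; with its sign, the difference is +1.7 kcal/mol before and +2.2 kcal/mol after the change, 0.5 kcal/mol apart.

From 412 reactions of this class 570 pairs were formed and counted: 0.3 kcal/mol is the median size of a difference's change, 2.7 kcal/mol that of a reaction energy's shift; in eight pairs out of ten the change is 0.8 kcal/mol or less; 314 pairs can be ranked in the gas phase, and in the conductor-like model of acetonitrile the ranking is unchanged in 288, reversed in none and lost, as too close, in 26; this pair is part of that count.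

For a pair of the class that was not counted, the difference in the gas phase is kept as the estimate in the conductor-like model of acetonitrile, with 0.8 kcal/mol either way covering eight cases out of ten; in 288 of the 314 ranked pairs the lower member stays the same; one reaction energy alone shifts by 2.7 kcal/mol in the median, at least double the 0.3 kcal/mol of a difference; the accuracy of the continuum model is not what these counts test.

The rule, applied to this pair, misses by 0.5 kcal/mol, within the 0.8 kcal/mol allowed; the ranking is the same both times: the 3,5-difluorophenyl member lies lower in the gas phase and in the conductor-like model of acetonitrile.

How often such an estimate holds was counted on some computed cases of the class; for further cases it may hold less often.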